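`COc1ccccc1[C:4](=[CH2:6])[CH2:7][S@+:8](C)[CH2-:3]>>COc1ccccc1[C:4]([CH2:6][CH2:3][S:8]C)=[CH2:7]`

`CC(C)C[C:4](=[CH2:6])[CH2:7][S@@+:8](C)[CH2-:3]>>CC(C)C[C:4]([CH2:6][CH2:3][S:8]C)=[CH2:7]`

The two reactions shown share their class: either one, taken from left to right as drawn, is a [2,3]-sigmatropic rearrangement of an allylic sulfonium or ammonium ylide.

The reacting frame is the same in both reactions. On each left-hand side, S8 carries a methyl group, the methylene carbon C3 and the allylic carbon C7, and C7 is bonded to C4, which is double-bonded to the terminal methylene carbon C6. This ylide, in the 2-methoxyphenyl member and in the isobutyl member alike, has the formal positive charge on S8 and the formal negative charge on C3. Each right-hand side is an uncharged molecule in which S8 is bonded to the methyl group and to C3. The new bond C6-C3 forms between the two methylene carbons, and C7-S8 breaks. C6-C4 drops to a single bond, and C4-C7 rises to a double bond, which makes C7 the terminal methylene carbon of the right-hand side. One group differs: C4 bears a 2-methoxyphenyl group in the 2-methoxyphenyl member and an isobutyl group in the isobutyl member. On both sides this group stands directly on C4, an atom whose bonds change, and next to C6 and C7; S8 and C3 lie further off.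

For both members the reaction energy is taken between the reactant and the product, each at its lowest located minimum, right-hand side less left-hand side; the four reaction energies are computed at B3LYP-D3(BJ)/def2-SVP for the gas phase; lower means further towards the negative; at 1.0 kcal/mol or less apart, two reaction energies are too close to call; neither kind of energy has structures of its own: structures and harmonic frequencies are those of B3LYP-D3(BJ)/def2-SVP; in the free energies the temperature is 298.15 K and each molecule is an ideal gas at 1 atm.

In electronic energy the 2-methoxyphenyl member shows a reaction energy of -54.9 kcal/mol, the isobutyl member one of -55.5 kcal/mol: a difference of 0.6 kcal/mol, too close to call.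

The reaction energies in free energy are -52.2 kcal/mol (the 2-methoxyphenyl member) and -53.7 kcal/mol (the isobutyl member); the isobutyl member's reaction energy is the lower of the two, by 1.5 kcal/mol.

The difference, the isobutyl member's reaction energy less the 2-methoxyphenyl member's, is what a formal exchange would cost or give: the isobutyl member's reaction forwards together with the 2-methoxyphenyl member's backwards.

The step from electronic energy to free energy changes the reaction energy of the 2-methoxyphenyl member by +2.7 kcal/mol and that of the isobutyl member by +1.8 kcal/mol: the difference goes from -0.6 kcal/mol to -1.5 kcal/mol, a change of 0.9 kcal/mol.

For 32 counted pairs from 41 reactions of the class, one reaction energy shifts by 1.4 kcal/mol and a pair's difference by 0.5 kcal/mol (median sizes); in eight pairs out of ten the difference changes by 0.8 kcal/mol at most; for the 12 pairs that can be ranked in electronic energy, the ranking in free energy is the same in 10, reversed in none and too close to call in 2; the pairs counted for the class include this pair.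

If a further pair from the class is to be judged, carry the difference in electronic energy over unchanged; eight times out of ten the difference in free energy lies within 0.8 kcal/mol of that; the lower member stays the lower in 10 of 12 pairs that can be ranked; single reaction energies are shifted at least twice as much, 1.4 kcal/mol against 0.5 kcal/mol in the median; the counts compare one setting with the other and give no verdict on the harmonic treatment.

Carried over unchanged, this pair's difference would be off by 0.9 kcal/mol, outside the 0.8 kcal/mol allowed; the call is too close in electronic energy; in free energy the lower reaction energy belongs to the isobutyl member.

How often such an estimate holds was counted on some computed cases of the class; for further cases it may hold less often.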